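`COC(=O)[C:8]1=[CH:4][C@H:3]2[O:9][C:5](=O)[C@@H:10]1[C:1](C)=[C:11]2C`

The bonds at issue, C10-C5 and C3-O9, carry their labels in the reaction as drawn: `COC(=O)[C:8]1=[CH:4][C@H:3]2[O:9][C:5](=O)[C@@H:10]1[C:1](C)=[C:11]2C>>COC(=O)[c:8]1[cH:4][cH:3][c:11](C)[c:1](C)[cH:10]1.O=[C:5]=[O:9]`. As drawn, from left to right, this step is a retro-Diels-Alder loss of carbon dioxide from the bicyclic adduct of a 2-pyrone and an alkyne. The reactant is built on a six-membered carbocycle of C1, C11, C3, C4, C8 and C10, and a two-atom lactone bridge of O9 and C5 spans it from C3 to C10. C3 holds O9, C10 holds C5, and each of these two bridgehead carbons carries one hydrogen. C5 also bears a doubly bonded oxygen that has no label. The carbocycle has two drawn double bonds, C8-C4 and C1-C11. C8 carries the methyl ester group, C4 a hydrogen, and C1 and C11 one methyl group each. In this step C10-C5 and C3-O9 break, and no bond forms between atoms that were apart. O9-C5 rises to a double bond, and C5 leaves with both of its oxygens as carbon dioxide, `O=C=O`. C10-C8, C10-C1, C4-C3 and C3-C11 gain double-bond character as the carbocycle becomes the benzene ring of `COC(=O)[c:8]1[cH:4][cH:3][c:11](C)[c:1](C)[cH:10]1`. C3 and C10 are then ring carbons, each bonded to two ring neighbours and one hydrogen. On that ring the ester group on C8 stands para to the methyl group on C11 and meta to the methyl group on C1. A barrier is counted from the reactant at its lowest located minimum; the structures are the gas-phase ones throughout, and a solvent model is laid on them in single-point calculations; barriers are told in electronic energy, at B3LYP-D3(BJ)/def2-SVP. For this step a barrier of 16.1 kcal/mol in the gas phase stands beside one of 14.7 kcal/mol in a conductor-like polarizable continuum model of acetonitrile; the shift with the change of medium is -1.4 kcal/mol. With 367 steps of this class counted, the median shift of the barrier is -1.0 kcal/mol; eight of ten lie between -1.8 kcal/mol and -0.2 kcal/mol; this step is one of the counted; it lies within that span. When a further step of the class is taken up, the class's rule gives that step's barrier in the conductor-like model of acetonitrile as the one in the gas phase less 1.0 kcal/mol, plus or minus 0.8 kcal/mol (so far does the span reach from its median); the margin speaks of the shift alone and leaves open whether the continuum model is right; more than half of the median shift is margin here (0.8 kcal/mol of 1.0 kcal/mol): the direction carries to a further step, the size much less so. This step's barrier by the rule is 16.1 kcal/mol less 1.0 kcal/mol, which is 15.1 kcal/mol; in the conductor-like model of acetonitrile the calculation finds 14.7 kcal/mol, so that 0.4 kcal/mol lies between the two, inside the margin; the barrier in the gas phase, left as it is, lies 1.4 kcal/mol from the value computed in the conductor-like model of acetonitrile.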